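On seeing `c1c(cc(cc1)N)[C@H](C)Nc1n[c:9]([Cl:4])cnc1.c1c[n-:7]cc1>>c1[c:9](nc(N[C@H](c2cc(N)ccc2)C)cn1)-[n:7]1cccc1.[Cl-:4]`, the forecaster thought that the ring nitrogen next to C9 would activate that carbon. In kind, the step is an attack by an anion on an aromatic carbon that carries a halogen.

How high should the barrier be? The forecaster reasoned that the second ring nitrogen would help as well. It judged that the secondary amino group would donate electrons into the ring, and that this would raise the barrier. Pyrrolide was thought to be a delocalised, weakly basic anion and only a moderate nucleophile. The forecaster expected chloride to leave readily. In the gas phase the anion should cling to the amine hydrogens through weak contacts. The forecaster argued that part of this binding must be given up as N7 nears C9, and that the barrier would be larger for it.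

What should the two changing bonds look like at the transition state? The forecaster expected C9-N7 to be clearly longer than a finished bond. C9 should turn tetrahedral, and the chlorine should depart in concert, so C9-Cl4 should be clearly stretched.

What height does the calculation give?

Behind both geometries and energies stands OrbMol v2 (a neural network potential). The measure is gas-phase electronic energy, from the complex of the two partners. For this step the calculation shows a barrier of 13.0 kcal/mol. The blind guess of 17.0 kcal/mol for the barrier proved 4.0 kcal/mol too high. The step as a whole has a reaction energy that comes to -40.4 kcal/mol from start to end of the path, the products staying together as one complex. The barrier starts from a single conformer and arrangement of the partners, and a lower one may exist.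

Where does the new bond stand at the transition state? Charges and Wiberg bond orders are from GFN2-xTB. Between C9 and N7 the computation shows a C9-N7 bond order of 0.39 in the transition structure. The computed structure shows C9-N7 measuring 1.98 Å in the transition state. The guess of 1.85 Å for C9-N7 proved 0.13 Å too short. The finished bond has a C9-N7 separation of 1.41 Å at the end of the path.

And the bond to chlorine? The reactant has C9-Cl4 measuring 1.74 Å at the path's reactant end. The saddle point carries a C9-Cl4 bond order of 0.89 at the saddle point, with C9-Cl4 of length 1.79 Å in the transition state. The guess of 2.10 Å for C9-Cl4 proved 0.31 Å too long. The potential imitates ωB97M-V/def2-TZVPD. One shift fitted to DFT on related steps lowered the energy of the saddle point by three tenths of a kcal/mol.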